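Faced with `[Cl:8][C:9][Cl:5].CC(C)([Si](C)(C)C)[C:7]#[CH:1]>>CC(C)([Si](C)(C)C)[C:7]1=[CH:1][C:9]1([Cl:8])[Cl:5]`, the forecaster reasoned that the carbon bearing the two chlorines would attack the triple bond as a strong electrophile. The forecaster pictured the empty orbital on C9 taking electrons from the triple bond while the lone pair on C9 gave some back.

As drawn, from left to right, this step is an addition of a singlet carbene to an alkyne (a cyclopropene forms).

Partner A is `[Cl:8][C:9][Cl:5]`, which bears Cl5, Cl8 and C9, and partner B is `[CH:1]#[C:7]C(C)(C)[Si](C)(C)C`, which bears C1 and C7. In the drawing, C9 carries both chlorines. C1 is the terminal alkyne carbon and bears the hydrogen. C7 bears a quaternary carbon that holds two methyl groups and a trimethylsilyl group. The bonds C9-C1 and C9-C7 form. C1-C7 is drawn triple on the left and double on the right. The product holds a three-membered ring.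

Which forming bond should be the shorter at the transition state? The forecaster expected an unsymmetrical approach of C9 to the triple bond. It reasoned that the group on C7 would stabilise positive charge at C7 and shield that carbon. The forecaster concluded that C9-C1 would be the shorter forming bond at the transition state and C9-C7 the longer.

How high should the barrier be? The forecaster argued that a triple bond would be less nucleophilic than a double bond. It reasoned too that a three-membered ring with a double bond inside would cost extra. The two chlorines on C9 were thought to raise the barrier further. The forecaster concluded that a real barrier would stand above the complex of the two partners.

Where should the transition state lie on the path? The forecaster judged the carbene very reactive and expected a strongly exothermic step. It concluded that the transition state would come early, with both forming bonds still long.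

Now the climb itself. What follows is electronic energy at ωB97M-V/def2-TZVP on geometries from B3LYP-D3(BJ)/def2-SVP in the gas phase, with each barrier counted from the complex of the two partners, wherever nothing else is named. In the calculation, level after level on the same structures (the saddle point and the minima on both sides, from B3LYP-D3(BJ)/def2-SVP), the barrier in electronic energy above the complex of the two partners in the gas phase reads 2.7 kcal/mol at B3LYP-D3(BJ)/def2-SVP, 0.6 kcal/mol at B3LYP-D3(BJ)/6-31G(d), 1.2 kcal/mol at PBE0-D3(BJ)/def2-SVP, 5.4 kcal/mol at ωB97X-D/def2-SVP and 5.6 kcal/mol at ωB97M-V/def2-TZVP. The blind forecast of 9.0 kcal/mol for the barrier in electronic energy above the complex of the two partners at ωB97M-V/def2-TZVP//B3LYP-D3(BJ)/def2-SVP in the gas phase proved 3.4 kcal/mol too high.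

What does the whole step release? Across the step the computed path has a -65.7 kcal/mol reaction energy at ωB97M-V/def2-TZVP//B3LYP-D3(BJ)/def2-SVP in the gas phase, in electronic energy, between the minima at the two ends of the path.

Now the two forming bonds. The computed structures have a C9-C1 distance of 2.50 Å at the transition state and a C9-C1 distance of 1.45 Å at the product end of the path. The blind forecast of 2.15 Å for C9-C1 at the transition state proved 0.35 Å too short. Turning to the bond to C7, the structures have a C9-C7 distance of 2.15 Å and a C9-C7 distance of 1.46 Å at the product end of the path. The blind forecast of 2.55 Å for C9-C7 at the transition state proved 0.40 Å too long. C9-C1 at the transition state, 2.50 Å, is longer than C9-C7, 2.15 Å.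

Next, the electrons. The charges are IAO charges and the bond orders are of Wiberg's kind, in the IAO basis, at B3LYP-D3(BJ)/def2-SVP. Between the partners, partner A has taken up 0.18 e of charge at the transition state, and partner B has given up 0.18 e of charge at the transition state. On C9 the calculation has a charge of -0.20 e on C9 at the reactant end of the path and a charge of -0.20 e on C9 at the transition state. C1 carries a charge of -0.27 e on C1 at the reactant end of the path and a charge of -0.22 e on C1 at the transition state. C7 carries a charge of -0.01 e on C7 at the reactant end of the path and a charge of 0.05 e on C7 at the transition state.

How far has the step come at the saddle point? The calculation has C9-C1 with a bond order of 0.29 and C9-C7 with a bond order of 0.28, beside C1-C7 with a bond order of 2.52. Along the path the bonds change in one stage, and at the transition state, C9-C7 and C9-C1 are about equally far along. C9-C1 has covered 25% of the way to its product bond order at the transition state, and C9-C7 has covered 26% of the way to its product bond order. The two forming bonds have made 25% of their change in bond order on average, with a synchronicity of 0.99 at the transition state. The blind forecast that the transition state would be early holds: the transition state is early.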